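`C[C:3](C#N)=[N+:6]=[N-:5].CC[C:2](C)=[S:4]`

Five atoms make up the ring in which the bonds change: C3, N6, N5, C2 and S4. The reaction as drawn is `C[C:3](C#N)=[N+:6]=[N-:5].CC[C:2](C)=[S:4]>>CC[C@@:2]1(C)[N:5]=[N:6][C@:3](C)(C#N)[S:4]1`. The step drawn here, read from left to right, is a 1,3-dipolar cycloaddition of a diazo compound to a thiocarbonyl group. Trust the drawing for this much and no further. C3 carries a methyl group, the cyano group and N6, and N6 is joined to the terminal nitrogen N5. C2 carries a methyl group and an ethyl group and is double-bonded to S4. Two bonds form, C3-S4 and N5-C2, and each links one molecule to the other. C3-N6 drops to a single bond, and so does S4-C2. The product as drawn holds a ring in which S4 bridges C2 and C3, while N5 and N6 form the other side. The drawing leaves open the height of the barrier and the timing of these changes, and those belong to the calculation.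

For what follows, energies are given in electronic energy at B3LYP-D3(BJ)/def2-SVP in the gas phase and a barrier is counted from the complex of the two partners, unless something else is named. Also, the bond orders are of Wiberg's kind, in the IAO basis and the charges are IAO charges.

How long are C3-S4 and N5-C2 on the climb, and what bond order does each carry? At 24% of the stretch of the path in which the bonds change, the electronic energy at B3LYP-D3(BJ)/def2-SVP in the gas phase is 8.1 kcal/mol above the complex of the two partners, with C3-S4 at 2.66 Å (bond order 0.13), N5-C2 at 2.38 Å (0.16). Where does the transition state lie? The transition state is reached at 41% of the stretch of the path in which the bonds change. How high is that saddle point? The calculation finds a barrier of 10.1 kcal/mol at B3LYP-D3(BJ)/def2-SVP in the gas phase, in electronic energy, above the complex of the two partners. A sceptic asks for a second opinion, and it comes as a barrier of 11.8 kcal/mol at ωB97M-V/def2-TZVP//B3LYP-D3(BJ)/def2-SVP in the gas phase, in electronic energy, above the complex of the two partners.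

How far have the bond changes come at that saddle point? Judged by how far the bond changes have come at the transition state, 32% on average (under 40% early, over 60% late), the transition state is early; the per cent of the stretch says where it lies on the way, which is another measure. Which of the two new bonds has come further there? At the transition state, N5-C2 and C3-S4 are about equally far along. Do C3-S4 and N5-C2 change one after the other, or as a pair? Along the path N5-C2 and C3-S4 change together. How far along the stretch does each new bond reach the midpoint of its change? C3-S4 has made half of its change by 55% of the stretch of the path in which the bonds change, and N5-C2 has made half of its change by 54% of that stretch.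

What has become of C3-S4 and N5-C2 further along the path? At 98% of the stretch of the path in which the bonds change, the electronic energy at B3LYP-D3(BJ)/def2-SVP in the gas phase is 15.0 kcal/mol below the complex of the two partners, with C3-S4 at 1.99 Å (bond order 0.87), N5-C2 at 1.53 Å (0.93). Beware: the path goes on beyond the point at 98% of that stretch: the energy there is still 5.1 kcal/mol above the minimum at the product end of the path. The calculation gives a -20.1 kcal/mol reaction energy at B3LYP-D3(BJ)/def2-SVP in the gas phase, in electronic energy, between the minima at the two ends of the path. This step's reaction energy is better taken from ωB97M-V/def2-TZVP, which on the same geometries gives -29.0 kcal/mol.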